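The bonds to be made and broken can be read from the labelled reaction `O=[c:1]1[o:4][n:5][c:9](-[c:7]2cccc(-c3ccncc3)c2)[o:2]1>>O=[C:1]=[O:4].c1cc(-c2ccncc2)c[c:7]([N:5]=[C:9]=[O:2])c1`. The step drawn here, read from left to right, is a loss of carbon dioxide from a dioxazolone to an isocyanate (the Lossen type). One bond forms, C7-N5, and three break: C7-C9, N5-O4 and C1-O2. The reactant is a single neutral molecule built on a five-membered ring of C1, O4, N5, C9 and O2, in that order around the ring. C1 is a carbonyl carbon: it carries an unlabelled exocyclic oxygen, and its two ring neighbours are O4 and O2. N5 is bonded to O4 and doubly bonded to C9, and C9 bears O2 and the aryl carbon C7. C7 belongs to a benzene ring. The position meta to C7 on that ring carries a pyridine ring, attached through the carbon para to the pyridine nitrogen. These two rings keep all their own bonds, and the exocyclic oxygen stays on C1. Two bonds of the five-membered ring break, N5-O4 and C1-O2, and this separates the unit of C1, O4 and the exocyclic oxygen from the unit of N5, C9 and O2. C7-C9 breaks outside the ring, and C7-N5 forms, so the aryl group is bonded to carbon on the left of the arrow and to nitrogen on the right. Two molecules stand on the right. One is carbon dioxide, where O4-C1 rises to a double bond and C1 bears two double bonds to oxygen. The other is the aryl isocyanate, where C9-O2 rises to a double bond, C9 bears double bonds to N5 and O2, and N5 bears the aryl carbon C7. In this class one molecule passes through the saddle point; level, geometries and harmonic frequencies: B3LYP-D3(BJ)/def2-SVP, gas phase; both barriers count from the reactant at its lowest located minimum. The energy that vibrations keep at absolute zero, the zero-point energy, differs between starting point and saddle point: that difference is added. In electronic energy 42.3 kcal/mol, with zero-point energy 39.0 kcal/mol: this reaction's correction comes to -3.3 kcal/mol. 233 reactions of the class are counted: their median correction is -3.2 kcal/mol, and four of five run from -3.3 kcal/mol to -3.0 kcal/mol. What to try on a further reaction of the class: take off 3.2 kcal/mol, allow a margin of 0.2 kcal/mol; at least four cases in five stayed inside that. 42.3 kcal/mol less 3.2 kcal/mol leaves 39.1 kcal/mol; computed: 39.0 kcal/mol; the gap, 0.1 kcal/mol, lies inside the margin.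

How often such an estimate holds was counted on some computed cases of the class; for further cases it may hold less often.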